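I need the bonds made and broken in `CC/[N:7]=[C:1](\C)[CH-:5][N+:9]#[C:6]C1CC1>>CC[n:7]1[c:1](C)[cH:5][n:9][c:6]1C1CC1`. C6-N7 forms. Nothing is drawn as breaking. N7 carries the ethyl group and is drawn double to C1, which carries the methyl group. C5 carries the negative charge. N9 carries the positive charge and is drawn triple to C6, which carries the cyclopropyl group. C5 is joined to both C1 and N9. So the chain N7, C1, C5, N9, C6 has two open ends, and C6-N7 joins them. The product has a five-membered ring, with both formal charges gone.

As drawn, from left to right, this step is a ring closure of a C-imidoyl nitrile ylide to an imidazole.

Now I want the height of this step. How high is its barrier? Is that one number, or does it shift with the kind of energy? Does it shift with the level of theory on the same geometries? And where does the step end?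

I fix my convention before I quote anything. Energies are given in electronic energy at ωB97M-V/def2-TZVP//B3LYP-D3(BJ)/def2-SVP in the gas phase and a barrier is counted from the reactant at its lowest located minimum, unless something else is named.

I start from the bare electronic energy. The calculation finds a barrier that comes to 1.2 kcal/mol in electronic energy above the reactant at its lowest located minimum at ωB97M-V/def2-TZVP//B3LYP-D3(BJ)/def2-SVP in the gas phase. I keep the same saddle point and change only the kind of energy. Zero-point motion goes in now, and I get a barrier that comes to 0.9 kcal/mol in electronic energy with zero-point energy above the reactant at its lowest located minimum at ωB97M-V/def2-TZVP//B3LYP-D3(BJ)/def2-SVP in the gas phase. The next kind brings a barrier that comes to 0.4 kcal/mol in enthalpy above the reactant at its lowest located minimum at ωB97M-V/def2-TZVP//B3LYP-D3(BJ)/def2-SVP in the gas phase. Then I take free energy and have a barrier that comes to 1.8 kcal/mol in free energy (harmonic, 1 atm) above the reactant at its lowest located minimum at ωB97M-V/def2-TZVP//B3LYP-D3(BJ)/def2-SVP in the gas phase.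

The standard state of a solute's free energy is the fixed concentration at which that free energy is quoted. I switch that state and arrive at a barrier that comes to 1.8 kcal/mol in free energy (harmonic, 1 M) above the reactant at its lowest located minimum at ωB97M-V/def2-TZVP//B3LYP-D3(BJ)/def2-SVP in the gas phase. I change the treatment of the low modes and land on a barrier that comes to 1.5 kcal/mol in free energy (low modes after Grimme, 1 atm) above the reactant at its lowest located minimum at ωB97M-V/def2-TZVP//B3LYP-D3(BJ)/def2-SVP in the gas phase. With the other standard state again, I write down a barrier that comes to 1.5 kcal/mol in free energy (low modes after Grimme, 1 M) above the reactant at its lowest located minimum at ωB97M-V/def2-TZVP//B3LYP-D3(BJ)/def2-SVP in the gas phase.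

What about the level of theory? I hold the geometries fixed. Level after level on the same structures (the saddle point and the minima on both sides, from B3LYP-D3(BJ)/def2-SVP), the barrier in electronic energy above the reactant at its lowest located minimum in the gas phase reads 2.0 kcal/mol at B3LYP-D3(BJ)/def2-SVP, 2.6 kcal/mol at B3LYP/6-31G(d), 2.3 kcal/mol at M06-2X/6-311+G(d,p), 1.6 kcal/mol at ωB97X-D/6-311+G(d,p) and 1.2 kcal/mol at ωB97M-V/def2-TZVP.

I set each one against the geometry's own level, one at a time. Going from B3LYP-D3(BJ)/def2-SVP to B3LYP/6-31G(d)//B3LYP-D3(BJ)/def2-SVP, in electronic energy in the gas phase, moves the barrier, counted from the reactant at its lowest located minimum, by 0.6 kcal/mol: the two values count as about the same. Next, going from B3LYP-D3(BJ)/def2-SVP to M06-2X/6-311+G(d,p)//B3LYP-D3(BJ)/def2-SVP, in electronic energy in the gas phase, moves the barrier, counted from the reactant at its lowest located minimum, by 0.3 kcal/mol: the two values count as about the same. Then, going from B3LYP-D3(BJ)/def2-SVP to ωB97X-D/6-311+G(d,p)//B3LYP-D3(BJ)/def2-SVP, in electronic energy in the gas phase, moves the barrier, counted from the reactant at its lowest located minimum, by 0.4 kcal/mol: the two values count as about the same.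

Where does the step lead?

The step ends with a -59.6 kcal/mol reaction energy in electronic energy between the minima at the two ends of the path at B3LYP-D3(BJ)/def2-SVP in the gas phase.

The path also carries a -65.9 kcal/mol reaction energy in electronic energy between the minima at the two ends of the path at ωB97M-V/def2-TZVP//B3LYP-D3(BJ)/def2-SVP in the gas phase.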